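`C/[C:6](=[CH:8]/[C:1](C(F)(F)F)=[O:7])[O:2][C:3](=O)c1ccc(C#N)cc1>>C[C:6](/[CH:8]=[C:1](/C(F)(F)F)[O:7][C:3](=O)c1ccc(C#N)cc1)=[O:2]`

`C/[C:6](=[CH:8]/[C:1](C(F)(F)F)=[O:7])[O:2][C:3](=O)c1ccccc1F>>C[C:6](/[CH:8]=[C:1](/C(F)(F)F)[O:7][C:3](=O)c1ccccc1F)=[O:2]`

Each of the two reactions drawn here, read from left to right, is a 1,5-shift of an acyl group between the two oxygens of an enol ester of a 1,3-dicarbonyl compound.

The 4-cyanophenyl member and the 2-fluorophenyl member are built on one backbone. C6 carries a methyl group and is double-bonded to C8, a carbon with one hydrogen. C8 is joined to C1, a ketone carbon that holds a trifluoromethyl group and the carbonyl oxygen O7. O2 sits on C6 and carries the acyl carbon C3, so each starting molecule is an enol ester with a ketone at the other end of the chain.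

In both reactions the acyl carbon changes oxygens: O7-C3 forms and O2-C3 breaks. The chain between the two oxygens reorganises as well. C6-O2 rises to a double bond and C1-C8 rises to a double bond, while C8-C6 drops to a single bond and O7-C1 drops to a single bond.

Each product is again an enol ester, now with the acyl group on O7. C1 holds the trifluoromethyl group and that ester oxygen, and C6 has become a methyl ketone with O2 as its carbonyl oxygen.

The one difference lies in the benzene ring bonded directly to C3, the atom that swaps one oxygen for the other. In the 4-cyanophenyl member, a cyano group stands on the ring carbon opposite the attachment point, four bonds from C3. In the 2-fluorophenyl member, a fluorine stands on the ring carbon next to the attachment point, two bonds from C3.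

Gaps of 1.0 kcal/mol or less are left uncalled; the barriers are given in electronic energy, in the gas phase; the geometries come from B3LYP-D3(BJ)/def2-SVP for both levels; a barrier means, for both members, the height above the reactant at its lowest located minimum.

At B3LYP-D3(BJ)/def2-SVP, the 4-cyanophenyl member has a barrier of 15.7 kcal/mol and the 2-fluorophenyl member one of 13.8 kcal/mol; between the two lies a gap of 1.9 kcal/mol, the 2-fluorophenyl member being the lower.

At ωB97M-V/def2-TZVP the calculation gives 17.6 kcal/mol for the 4-cyanophenyl member and 16.2 kcal/mol for the 2-fluorophenyl member; the gap is 1.4 kcal/mol, and the lower barrier is the 2-fluorophenyl member's.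

The 4-cyanophenyl member's barrier moves by +1.9 kcal/mol from B3LYP-D3(BJ)/def2-SVP to ωB97M-V/def2-TZVP, the 2-fluorophenyl member's by +2.4 kcal/mol; the 2-fluorophenyl member's barrier less the 4-cyanophenyl member's makes a gap of -1.9 kcal/mol before the change and of -1.4 kcal/mol after, a move of 0.5 kcal/mol.

Over 311 counted pairs, made of 235 reactions of this class, by size, the median move is 1.9 kcal/mol for a barrier and 0.4 kcal/mol for a gap, and eight gaps of ten move by 0.8 kcal/mol or less; 175 of the pairs have a gap that is called at B3LYP-D3(BJ)/def2-SVP: at ωB97M-V/def2-TZVP the order is kept in 146 of these, turned round in none and too close to call in 29; this pair is one of those counted.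

With a further pair of the class in view, the gap at ωB97M-V/def2-TZVP is usually found within 0.8 kcal/mol of the gap at B3LYP-D3(BJ)/def2-SVP; a barrier by itself moves by 1.9 kcal/mol in the median, at least twice as far as a gap (0.4 kcal/mol); none of these numbers says how accurate either level is.

This pair's gap moves by 0.5 kcal/mol, within the allowance of 0.8 kcal/mol; the 2-fluorophenyl member has the lower barrier at B3LYP-D3(BJ)/def2-SVP and at ωB97M-V/def2-TZVP alike: the order holds.

How often such an estimate holds was counted on some computed cases of the class; for further cases it may hold less often.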